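Here is the step, `CCCCCCCCC/C(O)=C1/C(=O)N[C@H:6](C)C1=O.O=C1c2ccccc2C(=O)[N:2]1[O:7]>>CCCCCCCCC/C(O)=C1/C(=O)N[C:6](C)C1=O.O=C1c2ccccc2C(=O)[N:2]1[OH:7]`: which bonds change, and how high is its barrier?

Let us go through the drawing patiently. The substrate has a five-membered ring holding one nitrogen and two carbonyl groups. C6 belongs to that ring, between the nitrogen and one ring carbonyl, and it bears H6 and a methyl group. In the phthalimide oxyl, O7 is bonded to N2, and N2 stands between two carbonyl groups. The C6-H6 bond breaks and the H6-O7 bond forms.

In kind, the step is a hydrogen atom transfer to the phthalimide N-oxyl radical.

Now for what one might reason from these structures alone. The forecaster had the structures, the changing bonds, the method and what was asked, and no number. The forecaster reasoned that a radical left on C6 should be stabilised by the nitrogen lone pair and the ring ketone. It thought that the C6-H6 bond would be clearly weaker than an ordinary tertiary one, and that the new oxygen-hydrogen bond would be relatively strong. The forecaster thought the oxyl strongly electrophilic. It expected the ketone and amide carbonyl groups to reduce the hydridic character of H6. It judged that this polar mismatch should work against a very small barrier. It expected the step to release energy and pictured a nearly symmetric transition state. The hydrogen would sit between carbon and oxygen, with both bonds stretched to similar lengths.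

Let us look at the geometry. The computation gives H6-O7 at 1.24 Å and C6-H6 at 1.30 Å at the saddle point. For scale, the optimised structures give C6-H6 measuring 1.09 Å at the reactant end and an H6-O7 distance of 0.99 Å at the product end. The oxyl's own bond belongs in the picture too, with N2-O7 at 1.25 Å at the path's start, an N2-O7 distance of 1.32 Å in the transition structure and an N2-O7 distance of 1.36 Å at the product end.

For the forming bond, the blind forecast of 1.28 Å for H6-O7 at the saddle point is 0.04 Å longer than the calculated value. The guess of 1.27 Å for C6-H6 is 0.03 Å shorter than the calculated value.

Now your second question, the height of the climb. The measure is gas-phase free energy (low modes treated after Grimme, at 298 K and 1 atm), from the complex of both partners. A neural network potential named OrbMol v2 gave energies and geometries. The potential imitates ωB97M-V with def2-TZVPD. Each electronic energy includes a correction from a small network taught on related steps at the potential's target DFT level. The step has a 17.3 kcal/mol barrier. The blind guess of 11.0 kcal/mol for the barrier lies 6.3 kcal/mol under the calculated value. One arrangement and conformer of the partners was followed, and a lower one is not ruled out.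

And where does the step end? The calculation shows a -4.5 kcal/mol reaction energy between the path's two minima, where the products remain together as one complex. A hydrogen bond that is not drawn joins the former H6 to a carbonyl oxygen (two bonds from C6) at the end. Thermal terms come from the uncorrected potential.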